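The bonds to be made and broken are named by the labels of the reaction as drawn, `C[CH:4](C)[c:9]1[n:8][o:6][c:2](=O)[o:3]1>>C[CH:4](C)[N:8]=[C:9]=[O:3].O=[C:2]=[O:6]`. The step drawn here, read from left to right, is a loss of carbon dioxide from a dioxazolone to an isocyanate (the Lossen type). One bond forms, C4-N8, and three break: C4-C9, N8-O6 and C2-O3. Two others change their order: C9-O3 rises to a double bond, and O6-C2 rises to a double bond.

The reactant `C[CH:4](C)[c:9]1[n:8][o:6][c:2](=O)[o:3]1` is a five-membered ring holding two oxygens, one nitrogen and two carbons. Walking round the ring one meets C9, N8, O6, C2 and O3, and O3 is joined to C9 again. C2 is the carbonyl carbon of the ring: it bears an oxygen outside the ring and is bonded to O6 and to O3. C9 carries the one substituent of the ring, an isopropyl group, attached through C4. C4 bears a hydrogen and two methyl groups, and all three stay on it through the step. N8 bears no substituent in the reactant; its two neighbours are C9 and O6.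

On the right of the arrow stand two molecules, and neither contains a ring. The isocyanate `C[CH:4](C)[N:8]=[C:9]=[O:3]` holds C4 on N8, with N8 still attached to C9 and with O3 as the terminal oxygen on C9. The carbon dioxide `O=[C:2]=[O:6]` is built from C2, O6 and the oxygen that C2 bore outside the ring. Read across the arrow, the isopropyl group leaves C9 and ends on N8, the neighbouring ring atom. The ring is cut at two places, N8-O6 and C2-O3, and the fragment holding C2 and O6 departs as carbon dioxide. What remains of the ring is the chain N8, C9, O3, and C4 is now joined to its nitrogen end. Each of the four forming and breaking bonds involves a ring atom, and C4 is the one reacting atom outside the ring.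

Energies are electronic, at B3LYP-D3(BJ)/def2-SVP in the gas phase, counted from the minimum at the reactant end of the path; how far a bond has come means the share made of its change in Wiberg bond order between the path's two ends. This step's barrier is 37.1 kcal/mol and its reaction energy -45.1 kcal/mol. At the saddle point C4-N8 measures 2.22 Å (bond order 0.14), C4-C9 measures 1.58 Å (bond order 0.79), N8-O6 measures 1.93 Å (bond order 0.35) and C2-O3 measures 2.16 Å (bond order 0.19). 45%: so far, on the mean, the four forming and breaking bonds have come at the saddle point; over 65 steps of the class, computed alike, the median is 45%, and the middle eight tenths run from 44% to 46%: this step lies at that median. Up to a reaction energy of -46.0 kcal/mol, their median, these steps make up the more downhill half, with saddle points at a median of 45%; the other half at 46%: in this class the two halves do not part clearly; this step is of the less downhill half. The 87 classes computed alike, cut in three by their median reaction energies: in the most downhill third (-107.9 kcal/mol to -31.5 kcal/mol) the classes' saddle points lie at a median of 27%, in the middle third at 39%, in the third at the uphill end (-9.5 kcal/mol to +39.7 kcal/mol) at 51%; this step's class, at -46.0 kcal/mol, is of the first third; for related steps textbooks know this direction, the more downhill the earlier the saddle point, as the Hammond postulate.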